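I start with `[O:7]=[C:4]1[CH2:3][CH:5]=[C:8](c2ccco2)[CH2:9]1` and look at what sits where. A five-membered carbon ring holds a ketone. The carbonyl carbon is C4, with O7 on it. C4 has two methylene neighbours in the ring, C3 and C9. C3 is joined to C5, and C5 is double-bonded to C8. C8 carries the furyl group and is also joined to C9. That closes the ring.

Now the product side, `[C-:4]#[O+:7]` and `[CH2:3]=[CH:5][C:8](=[CH2:9])c1ccco1`. Carbon monoxide has left. So C4 must let go of both its ring neighbours. C3-C4 breaks. C9-C4 breaks. C4-O7 rises to a triple bond. What remains is a chain of four carbons, C3, C5, C8, C9, with the furyl group still on C8. I redraw its bonds. C3-C5 rises to a double bond. C8-C9 rises to a double bond. C5-C8 drops to a single bond. That is a diene with two methylene ends. I write the whole step once, with labels, to keep myself honest: `c1coc([C:8]2=[CH:5][CH2:3][C:4](=[O:7])[CH2:9]2)c1>>[O+:7]#[C-:4].c1coc([C:8]([CH:5]=[CH2:3])=[CH2:9])c1`.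

Now I need energies, and I fix the convention before any of them: what follows is electronic energy at B3LYP-D3(BJ)/def2-SVP in the gas phase wherever nothing else is named, with each barrier counted from the reactant at its lowest located minimum. The saddle point and the minima on both sides were optimised at that level, and every other level is a single point on those structures.

My questions are plain. How high is the barrier at the geometry's own level? What does each of the other levels make of it? By how much does each differ from the first?

I commit to the barriers before anything else. In the calculation, with the saddle point and the minima on both sides kept as optimised at B3LYP-D3(BJ)/def2-SVP, the barrier in electronic energy above the reactant at its lowest located minimum in the gas phase comes to 54.1 kcal/mol at B3LYP-D3(BJ)/def2-SVP, 54.0 kcal/mol at M06-2X/6-311+G(d,p), 56.5 kcal/mol at ωB97M-V/def2-TZVP, 62.6 kcal/mol at ωB97X-D/def2-SVP and 58.9 kcal/mol at ωB97X-D/def2-TZVP.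

Next the reaction energies, same order of levels. How does the product pair stand against the ketone? At the geometry's own level I find a 33.4 kcal/mol reaction energy in electronic energy between the separate, relaxed molecules of the two sides at B3LYP-D3(BJ)/def2-SVP in the gas phase. The next single point has a 27.5 kcal/mol reaction energy in electronic energy between the separate, relaxed molecules of the two sides at M06-2X/6-311+G(d,p)//B3LYP-D3(BJ)/def2-SVP in the gas phase. After it comes a 28.1 kcal/mol reaction energy in electronic energy between the separate, relaxed molecules of the two sides at ωB97M-V/def2-TZVP//B3LYP-D3(BJ)/def2-SVP in the gas phase. Then I note a 37.6 kcal/mol reaction energy in electronic energy between the separate, relaxed molecules of the two sides at ωB97X-D/def2-SVP//B3LYP-D3(BJ)/def2-SVP in the gas phase. The remaining one is a 31.5 kcal/mol reaction energy in electronic energy between the separate, relaxed molecules of the two sides at ωB97X-D/def2-TZVP//B3LYP-D3(BJ)/def2-SVP in the gas phase.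

Now the shifts of the barrier, each against the geometry's own level. In electronic energy in the gas phase, the change from B3LYP-D3(BJ)/def2-SVP to M06-2X/6-311+G(d,p)//B3LYP-D3(BJ)/def2-SVP moves the barrier, counted from the reactant at its lowest located minimum, by 0.1 kcal/mol, which counts as about the same. In electronic energy in the gas phase, the change from B3LYP-D3(BJ)/def2-SVP to ωB97M-V/def2-TZVP//B3LYP-D3(BJ)/def2-SVP raises the barrier, counted from the reactant at its lowest located minimum, by 2.4 kcal/mol. In electronic energy in the gas phase, the change from B3LYP-D3(BJ)/def2-SVP to ωB97X-D/def2-SVP//B3LYP-D3(BJ)/def2-SVP raises the barrier, counted from the reactant at its lowest located minimum, by 8.5 kcal/mol. In electronic energy in the gas phase, the change from B3LYP-D3(BJ)/def2-SVP to ωB97X-D/def2-TZVP//B3LYP-D3(BJ)/def2-SVP raises the barrier, counted from the reactant at its lowest located minimum, by 4.8 kcal/mol.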